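Seeing a fluorinated diene and an acrylamide, the forecaster thought at once of a cycloaddition. The drawn structures say this much: `F/[CH:9]=[CH:7]/[CH:3]=[CH2:4].CN(C)C(=O)[CH:8]=[CH2:6]>>CN(C)C(=O)[C@H:8]1[CH2:4][CH:3]=[CH:7][C@@H:9](F)[CH2:6]1`. C4-C8 forms and C9-C6 forms, and the product is a cyclohexene ring that carries the fluorine on C9 and the dimethylamide group on C8. To fix the names, partner A is `[CH2:4]=[CH:3]/[CH:7]=[CH:9]/F`, which bears C3, C4, C7 and C9, and partner B is `[CH2:6]=[CH:8]C(=O)N(C)C`, which bears C6 and C8.

The forecaster reasoned that the dimethylamide group is a weak acceptor, so that the acrylamide would be a mild reaction partner for the diene. It thought that C6 would be the electrophilic end of the alkene. It reasoned that fluorine pulls through the sigma frame and gives a little back through its lone pairs, so that C4 would be the electron-rich end of the diene. To the forecaster the given pairing of ends was therefore a mismatch that should push the barrier up and should keep the two new bonds from differing greatly in length. The forecaster expected C9-C6 to be the shorter of the two contacts and C4-C8 to be somewhat longer. The forecaster judged that a mild alkene and a weakly activated diene should give a barrier of ordinary height for this kind of ring closure. The forecaster concluded that the saddle point would be central, reasoning that the double bonds would be only partly reorganised there.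

Now to the optimised saddle point, where the reacting atoms make a ring of six atoms in the endo arrangement, with the amide carbonyl group s-cis to the C6-C8 double bond. It has a single imaginary frequency of 473i cm-1, and the path runs in one stage. The contact at the unsubstituted diene end comes out with C4-C8 at 2.40 Å at the transition state. On that distance, the forecast of 2.30 Å for C4-C8 is 0.10 Å shorter than the calculated value and counts as a hit. At the carbon that bears fluorine the structure shows C9-C6 at 2.11 Å. The forecast of 2.20 Å for C9-C6 is 0.09 Å longer than the calculated value and counts as a hit.

How high is the climb? A word on conventions is needed here: the level is ωB97M-V/def2-TZVP//B3LYP-D3(BJ)/def2-SVP in the gas phase and the energies are given in electronic energy, unless something else is named; a barrier is counted from the separated molecules. Splitting the climb into its parts, the 19.6 kcal/mol of electronic energy to distort partner A, the 8.4 kcal/mol of electronic energy to distort partner B and the electronic interaction energy of -17.8 kcal/mol between them add up to the barrier of 10.2 kcal/mol in electronic energy above the separated molecules at B3LYP-D3(BJ)/def2-SVP in the gas phase. Across the methods tried, the barrier in electronic energy above the separated molecules in the gas phase, always with the saddle point and the minima on both sides as optimised at B3LYP-D3(BJ)/def2-SVP, comes to 10.2 kcal/mol at B3LYP-D3(BJ)/def2-SVP, 14.4 kcal/mol at M06-2X/6-311+G(d,p), 14.3 kcal/mol at ωB97X-D/def2-SVP, 18.2 kcal/mol at ωB97X-D/def2-TZVP and 16.8 kcal/mol at ωB97M-V/def2-TZVP. As for the height of the barrier, the blind forecast of 21.0 kcal/mol for the barrier in electronic energy above the separated molecules at ωB97M-V/def2-TZVP//B3LYP-D3(BJ)/def2-SVP in the gas phase lies 4.2 kcal/mol over the calculated value. The ring closure itself is computed with a -48.9 kcal/mol reaction energy in electronic energy between the separate, relaxed molecules of the two sides at ωB97M-V/def2-TZVP//B3LYP-D3(BJ)/def2-SVP in the gas phase.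

What remains is how far along the saddle point sits. For the terms used, by bond order is meant the Wiberg bond order in the IAO basis, by charge the IAO charge, at B3LYP-D3(BJ)/def2-SVP. For the two new bonds, C4-C8 has covered 29% of the way to its product bond order at the transition state, and C9-C6 has covered 41% of the way to its product bond order. As a single figure, on average the two forming bonds stand at 35% of their change in bond order. Regarding the place of the transition state on the path, the blind forecast that the transition state would be central does not hold: the saddle point is early.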